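Let us begin with what the forecaster could see, and what it could not. The forecaster could see the structures, the bonds that change, the level of theory and the medium; it could see no number from the calculation.

So you start where it started, with the drawing. The step is `c1ccc([N+:1](=[CH2:6])[O-:3])cc1.CC(=O)O[CH:8]=[CH2:4]>>CC(=O)O[C@H:8]1[O:3][N:1](c2ccccc2)[CH2:6][CH2:4]1`. As drawn, from left to right, this step is a 1,3-dipolar cycloaddition of a nitrone to an alkene. Partner A is `[CH2:6]=[N+:1]([O-:3])c1ccccc1`, which bears N1, O3 and C6, and partner B is `[CH2:4]=[CH:8]OC(C)=O`, which bears C4 and C8.

Now read the labels with me. C6 is the methylene carbon double-bonded to N1, and N1 also carries O3 and the phenyl ring. As drawn, N1 has the positive charge and O3 the negative one. C4 and C8 share the double bond of partner B: C8 carries the acetoxy group, and C4 is the unsubstituted methylene end. Two bonds form, C6-C4 and O3-C8. C6-N1 drops to a single bond, and C4-C8 drops to a single bond. The product has a ring of five atoms: O3, N1, C6, C4 and C8.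

What would somebody make of this with no computer at hand? Take the height of the barrier. The forecaster reasoned that neither partner was strongly activated toward the other. The phenyl group on nitrogen should only slightly lower the occupied orbital of partner A, and the acetoxy group should only mildly raise that of partner B. The forecaster inferred a figure for the barrier from that mild pairing.

And the two new bonds? The forecaster judged that C6-C4 would be the more advanced of the pair. It reasoned that O3-C8 would stay longer, stabilized by the ability of the neighbouring oxygen to support partial positive charge. The forecaster pictured both bonds still beyond their final lengths at the saddle point, and it concluded that the transition state would be central.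

Now turn to the calculation. The path has a single stage. It locates an endo transition state, its reacting atoms forming a ring of five atoms, and that structure has a single imaginary frequency of 407i cm-1. Look at what moves in that mode: C6-C4 makes up 71% of the stretching of the two forming bonds in the imaginary mode, and O3-C8 makes up 29% of the stretching of the two forming bonds in the imaginary mode.

How high is the climb? What follows is enthalpy at ωB97M-V/def2-TZVP on geometries from B3LYP-D3(BJ)/def2-SVP in the gas phase, with each barrier counted from the separated molecules, wherever nothing else is named. One question comes ahead of the enthalpy: what does it cost to bend the two partners into the shapes they take at the saddle point? The electronic distortion energy of partner B at B3LYP-D3(BJ)/def2-SVP in the gas phase, 10.1 kcal/mol, is smaller than that of partner A, 13.0 kcal/mol. Set the attraction between them against those costs: the 13.0 kcal/mol of electronic energy to distort partner A, the 10.1 kcal/mol of electronic energy to distort partner B and the electronic interaction energy of -18.8 kcal/mol between them add up to the barrier of 4.3 kcal/mol in electronic energy above the separated molecules at B3LYP-D3(BJ)/def2-SVP in the gas phase. The climb in enthalpy comes out as a 13.6 kcal/mol barrier above the separated molecules, in enthalpy at ωB97M-V/def2-TZVP//B3LYP-D3(BJ)/def2-SVP in the gas phase. The blind forecast of 17.0 kcal/mol for the barrier in enthalpy above the separated molecules at ωB97M-V/def2-TZVP//B3LYP-D3(BJ)/def2-SVP in the gas phase turned out 3.4 kcal/mol too high. For the step as a whole, the calculation has a -42.6 kcal/mol reaction energy between the separate, relaxed molecules of the two sides, in enthalpy at ωB97M-V/def2-TZVP//B3LYP-D3(BJ)/def2-SVP in the gas phase.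

Next, the geometry, bond by bond. The optimised structure has C6-C4 at 2.11 Å at the transition state, set against C6-C4 at 1.54 Å at the product end of the path. The blind forecast of 2.15 Å for C6-C4 at the transition state turned out 0.04 Å too long, which counts as a hit. Its partner in the ring closure appears with O3-C8 at 2.25 Å, set against O3-C8 at 1.40 Å at the product end of the path. The blind forecast of 2.35 Å for O3-C8 at the transition state turned out 0.10 Å too long, which counts as a hit.

One convention before the last question: charges are IAO charges and bond orders are Wiberg bond orders in the IAO basis, at B3LYP-D3(BJ)/def2-SVP. How far along is the saddle point, then? The three bonds that start out with multiple-bond order on the drawing or in the computed path stand at a bond order of 1.32 for C6-N1 at the transition state, a bond order of 1.49 for C4-C8 and a bond order of 1.21 for N1-O3. Turn to the new bonds. C6-C4 has made 43% of its change in bond order, and O3-C8 has made 27% of its change in bond order. On average the two forming bonds stand at 35% of their change in bond order, and the calculation adds a synchronicity of 0.77 at the transition state. The blind forecast that the transition state would be central does not hold: this is an early transition state.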